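`C[c:4]1[n:3][n:7][cH:11][n:2][n:1]1.CC/[CH:10]=[CH:6]/C`

Read off the structures, the reacting carbons of the azine carry a methyl group at C4 and a hydrogen at C11, and those of the alkene carry a methyl group at C6 and an ethyl group at C10, each with one hydrogen: `C[c:4]1[n:3][n:7][cH:11][n:2][n:1]1.CC/[CH:10]=[CH:6]/C>>CC[C@H:10]1[C@H:11]2[N:7]=[N:3][C@:4](C)([N:1]=[N:2]2)[C@@H:6]1C`. As drawn, from left to right, this step is a Diels-Alder reaction of an azine with an alkene. The azine is a methyl-substituted tetrazine, a six-membered ring of four nitrogens and two carbons, in which C4 and C11 are linked through N3 and N7 on one edge and through N1 and N2 on the other. The alkene is a pentene with its double bond between C6 and C10 and its two alkyl groups trans across it. The product is the bicyclic adduct of the two molecules, in which three bridges of two atoms link C4 and C11: N3 and N7, N1 and N2, C6 and C10. Two bonds form: C4-C6 joins the two methyl-bearing carbons, and C11-C10 joins the hydrogen-bearing ring carbon to the ethyl-bearing alkene carbon. No bond is lost. C6-C10 drops to a single bond. C4-N1, C4-N3, N2-C11 and N7-C11 each drop to a single bond, and N1-N2 and N3-N7 each rise to a double bond. Each reaction energy is taken between the separate, relaxed molecules of the two sides; the energies are electronic, in the gas phase; the geometries come from B3LYP-D3(BJ)/def2-SVP and stay the same at both levels. At M06-2X/def2-TZVP this step's reaction energy is -23.3 kcal/mol; at ωB97M-V/def2-TZVP it is -25.9 kcal/mol; that is a shift of -2.6 kcal/mol. Within the class, over 586 counted steps, the median shift is -3.1 kcal/mol, with eight of ten between -3.7 kcal/mol and -2.6 kcal/mol; this step, one of those counted, lies at the upper end of that span. With a further step of this class in hand, the reaction energy at ωB97M-V/def2-TZVP is estimated as the one at M06-2X/def2-TZVP less 3.1 kcal/mol, usually to within 0.6 kcal/mol, that span's farthest reach from its median; the margin is on the shift between the two levels alone, not on how accurate either level is. Worked on this step, -23.3 kcal/mol less 3.1 kcal/mol makes -26.4 kcal/mol; at ωB97M-V/def2-TZVP the calculation gives -25.9 kcal/mol, a gap of 0.5 kcal/mol, inside the margin.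

How often such an estimate holds was counted on some computed cases of the class; for further cases it may hold less often.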